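In `CC(=O)N(C)[C:1]#[C:2][CH2:6][O:4][CH:3]=[CH2:7]>>CC(=O)N(C)[C:1]([CH2:7][CH:3]=[O:4])=[C:2]=[CH2:6]` the groups at the reacting atoms can be read straight off the drawing. C1 is one end of a carbon-carbon triple bond and carries a nitrogen, and that nitrogen bears a methyl group and an acetyl group. The other end of the triple bond, C2, carries the methylene carbon C6. C6 is joined to the ether oxygen O4, and O4 is joined in turn to C3 of a vinyl group, whose other end is the methylene C7. As drawn, from left to right, this step is a propargyl Claisen-type [3,3]-sigmatropic rearrangement to an allene.

The reactant is an open chain that runs from C1 through C2, C6, O4 and C3 to C7, so C1 and C7 are its two reacting ends. The new bond is C7-C1, which joins the end of the vinyl group to the carbon that bears the nitrogen. In the same step the O4-C6 bond breaks, and the oxygen parts from the propargyl methylene. At the saddle point the reacting atoms C1, C2, C6, O4, C3 and C7 form a ring of six atoms. Four bonds change in order: C3-O4 rises to a double bond, C7-C3 drops to a single bond, C6-C2 rises to a double bond, and C2-C1 drops from a triple to a double bond. The methyl and acetyl groups on the nitrogen keep all their bonds. In the product C1 bears the nitrogen and stands at one end of an allene that ends at the methylene C6, while C7 is now a methylene between C1 and the aldehyde carbon C3.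

Barriers from the reactant at its lowest located minimum, in electronic energy, in the gas phase, on geometries optimised at B3LYP-D3(BJ)/def2-SVP. Between B3LYP/def2-SVP and B3LYP-D3(BJ)/def2-SVP this step's barrier moves by -4.5 kcal/mol: from 31.0 kcal/mol to 26.5 kcal/mol. In its class, 112 steps computed alike, the same change comes to -2.3 kcal/mol in the median and to between -3.9 kcal/mol and -1.1 kcal/mol in eight of ten: this step lies under the lower end of that span. In eight of ten or more of these steps the class's median, added to the barrier at B3LYP/def2-SVP, gave the barrier at B3LYP-D3(BJ)/def2-SVP to within 1.6 kcal/mol: on a next step of the class computed alike allow for that much. On this step itself 31.0 kcal/mol with the median added gives 28.7 kcal/mol, 2.2 kcal/mol from the 26.5 kcal/mol at B3LYP-D3(BJ)/def2-SVP: outside that allowance; without the median added the miss is 4.5 kcal/mol; this step is itself among the 112 steps counted.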